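Which bonds change when the substrate meets the acetyl methylimidazolium and the isobutyrate, and how high is the barrier?

Good question; let us read the drawing group by group: `c1cc(C)ccc1[C@H]([OH:1])[C@@H]1CCCCc2cccnc12.c1n(C)c[n+:6](c1)[C:3](C)=O.[O-:8]C(=O)C(C)C>>c1cc([C@@H]([C@@H]2CCCCc3c2nccc3)[O:1][C:3](=O)C)ccc1C.CC(C([OH:8])=O)C.c1c[n:6]cn1C`. In the substrate, O1 is a hydroxyl oxygen and carries H1. The carbon bonded to O1 also bears a hydrogen and a para-tolyl ring. Its remaining neighbour is a carbon of a seven-membered ring, and that ring is fused to a pyridine ring. In the acetyl methylimidazolium, C3 is the carbonyl carbon of the acetyl group. It carries a methyl group and a doubly bonded oxygen, and it is bonded to N6, the ring nitrogen drawn with the formal positive charge. The other ring nitrogen carries a methyl group. In the isobutyrate, O8 is a carboxylate oxygen with the formal negative charge.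

Now compare the two sides of the drawing. O1-C3 forms and H1-O8 forms. C3-N6 breaks and O1-H1 breaks. In the product, the acetyl group is bonded to O1, the former H1 is bonded to O8, and the imidazole ring is neutral.

The change drawn is an acyl transfer from an acyl imidazolium ion to an alcohol, with a carboxylate taking the proton.

That leaves several open questions. How long are these bonds at the transition state? Does H1 stand closer to O1 or to O8 there? Of the bonds to C3, how far has each changed?

Let us take the lengths first. For comparison, the calculation finds a C3-N6 separation of 1.45 Å at the reactant end of the path and O1-H1 at 0.99 Å in the path's first minimum. Set beside these, the optimised structure has 1.82 Å for O1-C3 and 1.21 Å for H1-O8 and 1.52 Å for C3-N6 and 1.20 Å for O1-H1 in the transition structure. The computed structure on the other side has an O1-C3 separation of 1.34 Å at the path's end and H1-O8 at 1.00 Å at the product end.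

How much bonding does each of these contacts carry at the transition state? Wiberg bond orders come from GFN2-xTB. The bonds being made show O1-C3 with a bond order of 0.42 at the saddle point and H1-O8 with a bond order of 0.42. The bonds being broken show C3-N6 with a bond order of 0.80 and O1-H1 with a bond order of 0.40.

Now to the second half of your question: how high does the barrier lie, and where does the step finish? Gas-phase electronic energy is meant, counted from the minimum on the reactant side; at the reactant end the molecules lie together as one complex. A neural network potential named OrbMol v2 provided both energies and geometries. The potential was fitted to ωB97M-V with def2-TZVPD. A small network taught on like steps at the potential's target DFT level adjusted the electronic energies and left the geometries unchanged. For this step the computation gives an activation barrier of 11.9 kcal/mol. The step as a whole has an energy change of -20.6 kcal/mol from start to end of the path, with the products together as one complex. The barrier is counted from a single arrangement and conformer of the partners, and a lower one may exist. The electronic energies hold no zero-point energy, while a hydrogen moves in this step. Not drawn is a hydrogen bond at the end, from the former H1 to N6. At the end of this path the imidazole has left the carbon; a shallow tetrahedral adduct on the way is not ruled out at the reference level.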